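The question is which bonds change in the step `CCO[C:5]1=[CH:4][CH:7]=[CH:9][C@@H:1]1[SiH:8](C)C>>CCO[C@@:5]1([SiH:8](C)C)[CH:4]=[CH:7][CH:9]=[CH:1]1`, and what barrier the calculation gives for it.

Si8-C5 has to be made and Si8-C1 has to be broken. As drawn, from left to right, this step is a [1,5]-sigmatropic shift of a silyl group around a cyclopentadiene ring.

The reactant holds a ring of five carbon atoms, running C1, C9, C7, C4, C5 and back to C1. C1 is the one saturated ring carbon: it carries a hydrogen and the dimethylsilyl group, and single bonds join it to its two ring neighbours, C5 and C9. Si8 is the silicon of that group, and it bears one hydrogen and two methyl groups besides its bond to C1. C5 carries the ethoxy group, attached through oxygen, and has no hydrogen. C4, C7 and C9 each carry one hydrogen. The two ring double bonds of the reactant are C5-C4 and C7-C9, with the single bond C4-C7 between them.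

Four ring bonds change their order as drawn. C5-C4 drops to a single bond, and C7-C9 drops to a single bond. C1-C9 rises to a double bond, and C4-C7 rises to a double bond. The ring bond between C1 and C5 is single on both sides. Si8 keeps its hydrogen and its two methyl groups, and the ethoxy group stays on C5.

In the product, C5 is the saturated ring carbon and bears the ethoxy group and the dimethylsilyl group on one atom, while C1 now carries its hydrogen as a member of a ring double bond.

Barriers from the reactant at its lowest located minimum, in electronic energy, in the gas phase, on geometries optimised at B3LYP-D3(BJ)/def2-SVP. -1.8 kcal/mol: by so much this step's barrier moves from B3LYP-D3(BJ)/def2-SVP, 21.1 kcal/mol, to ωB97M-V/def2-TZVP, 19.3 kcal/mol. Of its class 212 steps are computed alike: for them that move has a median of -1.7 kcal/mol, and eight of ten lie between -2.6 kcal/mol and -1.3 kcal/mol: this step lies inside that span. The barrier at B3LYP-D3(BJ)/def2-SVP with the class's median added came within 0.9 kcal/mol of the barrier at ωB97M-V/def2-TZVP in eight of ten or more of these steps: allow for as much on a next step of the class. For this step the sum is 19.4 kcal/mol and the barrier at ωB97M-V/def2-TZVP 19.3 kcal/mol: 0.1 kcal/mol apart, within the allowance.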